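The question is how high the barrier of this step stands and what that number depends on. The structures in `COC/[CH:1]=[CH:8]/[CH:9]=[CH:6]/C.FC(F)C[CH:3]=[O:5]>>COC[C@@H:1]1[CH:8]=[CH:9][C@H:6](C)[C@H:3](CC(F)F)[O:5]1` show a methoxymethyl group on C1 and a methyl group on C6, the two ends of the diene, and on the aldehyde carbon C3 a methylene that carries a difluoromethyl group. O5 is the carbonyl oxygen. C6-C3 and C1-O5 form, C3-O5, C1-C8 and C9-C6 drop to single bonds, C9-C8 rises to a double bond, and the drawn product is a six-membered ring containing O5. The transition state is endo, and its reacting atoms form a ring of six atoms.

The step drawn here, read from left to right, is a hetero-Diels-Alder reaction of a diene with a heterodienophile.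

From the structures one would expect a diene that is only mildly activated, since neither group on it should be a strong pi donor. The forecaster reasoned that the difluoromethyl group would make C3 somewhat more electrophilic and lower the barrier only a little. It argued that the carbon-oxygen pi bond would be strong and poorly matched in energy with a plain diene. The forecaster judged that the trade of pi bonds for sigma bonds should release energy. It expected less release than in an all-carbon counterpart because the carbonyl pi bond lost would be relatively strong.

The setting, unless another is named: electronic energy, ωB97M-V/def2-TZVP//B3LYP-D3(BJ)/def2-SVP, the gas phase, with a barrier measured from the separated molecules. The calculation gives a 21.2 kcal/mol barrier above the separated molecules, in electronic energy at ωB97M-V/def2-TZVP//B3LYP-D3(BJ)/def2-SVP in the gas phase. On the height of this climb, the blind forecast of 27.0 kcal/mol for the barrier in electronic energy above the separated molecules at ωB97M-V/def2-TZVP//B3LYP-D3(BJ)/def2-SVP in the gas phase proved 5.8 kcal/mol too high.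

That count starts from the separated molecules. The complex of the two partners is a second starting point, and from it the calculation finds a 23.4 kcal/mol barrier above the complex of the two partners, in electronic energy at ωB97M-V/def2-TZVP//B3LYP-D3(BJ)/def2-SVP in the gas phase. For the level of the geometry, counted from the complex of the two partners the barrier in electronic energy at B3LYP-D3(BJ)/def2-SVP in the gas phase is 5.0 kcal/mol higher than counted from the separated molecules. One caution: in a basis of this size each partner borrows the other's basis functions once the two are close, which lowers the complex and the transition state by a few kcal/mol against the separated molecules (basis-set superposition).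

Next comes the method, with the structures held fixed. Level after level on the same structures (the saddle point and the minima on both sides, from B3LYP-D3(BJ)/def2-SVP), the barrier in electronic energy above the separated molecules in the gas phase reads 14.1 kcal/mol at B3LYP-D3(BJ)/def2-SVP, 20.1 kcal/mol at B3LYP-D3(BJ)/def2-TZVP, 19.0 kcal/mol at M06-2X/6-311+G(d,p), 17.8 kcal/mol at PBE0-D3(BJ)/def2-TZVP and 21.2 kcal/mol at ωB97M-V/def2-TZVP. Each entry can be set against the geometry's own level. First, from B3LYP-D3(BJ)/def2-SVP to B3LYP-D3(BJ)/def2-TZVP//B3LYP-D3(BJ)/def2-SVP the barrier, counted from the separated molecules, rises by 6.0 kcal/mol; both barriers are in electronic energy in the gas phase. Then, from B3LYP-D3(BJ)/def2-SVP to M06-2X/6-311+G(d,p)//B3LYP-D3(BJ)/def2-SVP the barrier, counted from the separated molecules, rises by 4.9 kcal/mol; both barriers are in electronic energy in the gas phase. Last, from B3LYP-D3(BJ)/def2-SVP to PBE0-D3(BJ)/def2-TZVP//B3LYP-D3(BJ)/def2-SVP the barrier, counted from the separated molecules, rises by 3.7 kcal/mol; both barriers are in electronic energy in the gas phase.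

Four continuum models remain, all applied at the geometry's own level. Going from the gas phase to a conductor-like polarizable continuum model of acetonitrile at B3LYP-D3(BJ)/def2-SVP, in electronic energy, raises the barrier, counted from the separated molecules, by 3.3 kcal/mol. Likewise, going from the gas phase to the SMD (solvation model based on density) continuum model of acetonitrile at B3LYP-D3(BJ)/def2-SVP, in electronic energy, raises the barrier, counted from the separated molecules, by 4.1 kcal/mol. The other solvent comes next: going from the gas phase to a conductor-like polarizable continuum model of toluene at B3LYP-D3(BJ)/def2-SVP, in electronic energy, raises the barrier, counted from the separated molecules, by 1.8 kcal/mol. With its second model, going from the gas phase to the SMD (solvation model based on density) continuum model of toluene at B3LYP-D3(BJ)/def2-SVP, in electronic energy, raises the barrier, counted from the separated molecules, by 2.8 kcal/mol.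

What remains is where the step leads. The step has a reaction energy that comes to -20.9 kcal/mol between the minima at the two ends of the path, in electronic energy at ωB97M-V/def2-TZVP//B3LYP-D3(BJ)/def2-SVP in the gas phase. It also shows a reaction energy that comes to -19.3 kcal/mol between the minima at the two ends of the path, in electronic energy at B3LYP-D3(BJ)/def2-SVP in the gas phase. The calculation adds a reaction energy that comes to -29.4 kcal/mol between the separate, relaxed molecules of the two sides, in electronic energy at ωB97M-V/def2-TZVP//B3LYP-D3(BJ)/def2-SVP in the gas phase. The blind forecast of -17.0 kcal/mol for the reaction energy in electronic energy between the separate, relaxed molecules of the two sides at ωB97M-V/def2-TZVP//B3LYP-D3(BJ)/def2-SVP in the gas phase proved 12.4 kcal/mol too high.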